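I start from the drawing: `CC/[CH:6]=[N+:2](/C)[CH2-:7].CO[C:4]#[C:9]C>>CC[C@@H:6]1[N:2](C)[CH2:7][C:4](OC)=[C:9]1C`. The forecaster thought at once of a very reactive dipole. The step drawn here, read from left to right, is a 1,3-dipolar cycloaddition of an azomethine ylide to an alkyne. Partner A is `[CH2-:7]/[N+:2](C)=[CH:6]\CC`, which bears N2, C6 and C7, and partner B is `C[C:9]#[C:4]OC`, which bears C4 and C9.

I read the structures before anything else. N2 carries a methyl group and stands between C6 and C7. C6 carries an ethyl group, and C7 is a methylene end. C4 carries the methoxy group, and C9 carries a methyl group. Two bonds form: C6-C9 and C7-C4. That closes a five-membered ring of N2, C6, C9, C4 and C7. C6-N2 drops to a single bond. The triple bond between C4 and C9 is drawn double in the product.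

Now the forecaster's reasoning, one guess at a time. The forecaster reasoned that partner A was electron-rich and high-lying. It argued that partner B had a donating methoxy group and no acceptor. It concluded that two electron-rich partners would still face a barrier, even with so reactive a dipole.

Next, the distances. The forecaster thought that the methoxy group would push density onto C9. It judged C4 to be the more electrophilic carbon of partner B. The forecaster reasoned that C7 was the unsubstituted, more carbanion-like end of partner A. It expected C7-C4 to be the shorter forming distance. The forecaster argued that C6 and C9 would be the less well matched pair. It expected C6-C9 to stay longer.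

Last, the look of the saddle point. The forecaster reasoned that a reactive dipole and an exothermic ring closure would reach it with the partners still apart. It expected an early transition state.

I stop guessing here and open the calculation. The path runs in one stage, and the saddle point has a single imaginary frequency of 249i cm-1.

I go to the forming bonds. The optimised structure has a C6-C9 distance of 2.72 Å at the transition state. The forecast of 2.45 Å for C6-C9 turned out 0.27 Å too short. The same structure also has a C7-C4 distance of 2.41 Å. The forecast of 2.20 Å for C7-C4 turned out 0.21 Å too short. The finished ring has a C6-C9 distance of 1.52 Å at the product end of the path and a C7-C4 distance of 1.50 Å.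

Now the motion over the saddle point. Of the stretching of the two forming bonds in the imaginary mode, C7-C4 makes up 72%.

I want the bonding next. By bond order is meant the Wiberg bond order in the IAO basis, by charge the IAO charge, at B3LYP-D3(BJ)/def2-SVP. The new bonds stand with a bond order of 0.14 for C6-C9 at the transition state and a bond order of 0.20 for C7-C4. The bonds of the partners carry a bond order of 1.36 for C6-N2, a bond order of 2.51 for C9-C4 and a bond order of 1.32 for C7-N2. C6-C9 stands at 14% of its change in bond order, and C7-C4 stands at 19% of its change in bond order. The two forming bonds have made 17% of their change in bond order on average. The blind forecast that the transition state would be early holds: the transition state is early.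

Where does the charge go? I check it. Partner A has given up 0.16 e of charge at the transition state, and partner B has taken up 0.16 e of charge at the transition state.

Orbitals next, one partner at a time. Partner A has the HOMO of partner A at -4.1 eV at B3LYP-D3(BJ)/def2-SVP and the LUMO of partner A at 0.0 eV at B3LYP-D3(BJ)/def2-SVP. Partner B has the HOMO of partner B at -6.2 eV at B3LYP-D3(BJ)/def2-SVP and the LUMO of partner B at 1.5 eV at B3LYP-D3(BJ)/def2-SVP. The gap from the HOMO of partner B to the LUMO of partner A at B3LYP-D3(BJ)/def2-SVP, 6.2 eV, is larger than the gap from the HOMO of partner A to the LUMO of partner B at B3LYP-D3(BJ)/def2-SVP, 5.6 eV.

I want the energies now. Unless something else is named, barriers are counted from the complex of the two partners and given in electronic energy, in the gas phase, at ωB97M-V/def2-TZVP//B3LYP-D3(BJ)/def2-SVP. I weigh the partners against each other: the electronic distortion energy of partner B at B3LYP-D3(BJ)/def2-SVP in the gas phase, 7.9 kcal/mol, is larger than that of partner A, 5.2 kcal/mol. Against that stands an electronic interaction energy of -12.8 kcal/mol between the two distorted partners at the transition state at B3LYP-D3(BJ)/def2-SVP in the gas phase. The whole step comes out with a reaction energy that comes to -87.4 kcal/mol in electronic energy between the minima at the two ends of the path at ωB97M-V/def2-TZVP//B3LYP-D3(BJ)/def2-SVP in the gas phase.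

And the climb itself? The barrier in electronic energy above the complex of the two partners in the gas phase, always with the saddle point and the minima on both sides as optimised at B3LYP-D3(BJ)/def2-SVP, comes to 6.6 kcal/mol at B3LYP-D3(BJ)/def2-SVP, 5.3 kcal/mol at B3LYP-D3(BJ)/6-31G(d), 6.0 kcal/mol at PBE0-D3(BJ)/def2-TZVP, 9.1 kcal/mol at ωB97X-D/def2-TZVP and 6.9 kcal/mol at ωB97M-V/def2-TZVP. The blind forecast of 14.0 kcal/mol for the barrier in electronic energy above the complex of the two partners at ωB97M-V/def2-TZVP//B3LYP-D3(BJ)/def2-SVP in the gas phase turned out 7.1 kcal/mol too high.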